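`O=[C:2]1[CH:1]=[C:6](C(F)(F)F)[C@H:5]1c1ccco1`

A furan ring sits on C5 of the reactant, bound through the ring carbon next to the furan oxygen. C5 also carries one hydrogen and is drawn as a stereocentre. The trifluoromethyl group sits on the neighbouring C6. C2 is the carbonyl carbon, and C1, which carries one hydrogen, stands between C2 and C6.

The step as drawn is `O=[C:2]1[CH:1]=[C:6](C(F)(F)F)[C@H:5]1c1ccco1>>O=[C:2]=[CH:1]/[C:6](C(F)(F)F)=[CH:5]\c1ccco1`.

The step drawn here, read from left to right, is an electrocyclic ring opening of a cyclobutenone to a vinylketene.

What does the reactant look like as a whole? It is a four-membered carbocycle with a carbonyl group and one ring double bond. Its ring runs C2, C1, C6, C5 and back to C2, and the double bond is C1-C6.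

Which bonds differ on the product side? C2-C5 breaks, and that opens the ring. C2-C1 rises to a double bond, C6-C5 rises to a double bond, and C1-C6 drops to a single bond.

What stands on the product side? The product is an open chain. C2 is the ketene carbon, double-bonded to both oxygen and C1. C5, a stereocentre in the reactant, is now an alkene carbon, and the C6-C5 double bond is drawn with the furan ring and C1 on the same side.

By reaction energy is meant the difference between the minima at the two ends of the path; only the level of the energy changes: the geometries are those of B3LYP-D3(BJ)/def2-SVP; all energies are electronic energies in the gas phase.

For this step the calculation gives a reaction energy of -11.7 kcal/mol at M06-2X/def2-TZVP and of -7.7 kcal/mol at ωB97M-V/def2-TZVP; the shift is +4.0 kcal/mol.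

For this class (127 counted steps), the median shift is +2.6 kcal/mol and eight of ten fall between +2.1 kcal/mol and +3.4 kcal/mol; this step, one of those counted, lies over that span.

Given a further step of the class, the class's rule gives its reaction energy at ωB97M-V/def2-TZVP as the one at M06-2X/def2-TZVP plus 2.6 kcal/mol; the margin is 0.8 kcal/mol, that span's farthest reach from its median; such a margin covers the move from one level to the other and says nothing of the error left at the second.

Applied to this step, the rule turns -11.7 kcal/mol into -9.1 kcal/mol (plus 2.6 kcal/mol); the calculation at ωB97M-V/def2-TZVP has -7.7 kcal/mol, 1.4 kcal/mol away, outside the margin.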